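Notes to self, starting at the reactant end of the path with every bond still as drawn. The reactant is `C/[C-:2]=[NH+:6]/[CH:1](O)[CH:9](C)C`. C2 is the carbon carrying the formal negative charge, and it is double-bonded to N6, which carries the formal positive charge and one hydrogen. N6 is also attached to C1, the carbon with the hydroxyl group. C1 is bonded to C9, and C9 holds two methyl groups and the hydrogen H9. Read along the chain: C2, N6, C1, C9, H9.

The products are `[H]/[N:6]=[CH:2]\C` and `C[C:9](C)=[CH:1]O`. Comparing the two sides gives the list of changes. C2-H9 forms. C9-H9 breaks. C1-N6 breaks, which is what splits the molecule into two fragments. C9-C1 rises to a double bond, giving the fragment that keeps the hydroxyl group. The formal charges on C2 and N6 are gone in the nitrogen-containing product.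

Questions I want answered as I walk along. Where do the atoms stand at the start of the stretch in which the bonds change? Does H9 leave C9 and arrive at C2 in a single motion, or is one of those two events separate from the other? Where does the transition state lie? How high is the barrier? And is there one stage or are there several?

Conventions, so I do not trip over them again: by bond order is meant the Wiberg bond order in the IAO basis. For the energies, what follows is electronic energy at B3LYP-D3(BJ)/def2-SVP in the gas phase wherever nothing else is named, with each barrier counted from the minimum at the reactant end of the path.

Start of the stretch. What to look at is the gap between H9 and C2, and the two bonds that are to be given up. In the optimised path, 2% into the stretch of the path in which the bonds change, the electronic energy at B3LYP-D3(BJ)/def2-SVP in the gas phase stands at 7.2 kcal/mol above the minimum at the reactant end of the path; C2-H9 is 2.01 Å long (bond order 0.07), C9-H9 is 1.10 Å long (0.85), C1-N6 is 1.51 Å long (0.91).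

Next thing to watch is the hydrogen itself, which has one old partner and one new one. On the sequence of those two events, along the path C9-H9 and C2-H9 change together. As for the overall shape, the path runs in one stage.

Now the top of the path. On its location, the transition state comes at 72% of the stretch of the path in which the bonds change. Going by the bond changes, judged by how far the bond changes have come, the transition state is central. The calculation gives a barrier in electronic energy above the minimum at the reactant end of the path at B3LYP-D3(BJ)/def2-SVP in the gas phase that comes to 32.7 kcal/mol. Single-point refinement on the same geometries yields a barrier in electronic energy above the minimum at the reactant end of the path at ωB97M-V/def2-TZVP//B3LYP-D3(BJ)/def2-SVP in the gas phase that comes to 39.4 kcal/mol.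

Finally the product end. Check there where H9 has ended up, and what separates C1 from N6 now that the two fragments are drawn apart. At that end, 100% into the stretch of the path in which the bonds change, the electronic energy at B3LYP-D3(BJ)/def2-SVP in the gas phase stands at 4.9 kcal/mol above the minimum at the reactant end of the path; C2-H9 is 1.11 Å long (bond order 0.89), C9-H9 is 2.14 Å long (0.03), C1-N6 is 2.26 Å long (0.09).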